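Student: For the step `C[C:6](C)=[C:5]=O.CC(Cl)=[C:8]=[O:4]>>C/C(Cl)=[C:8]1\[C:6](C)(C)[C:5](=O)[O:4]1`, how high is the barrier, and what does the transition state look like?

Tutor: On seeing these structures the forecaster thought that the carbon-carbon double bond of one ketene would add across the carbon-oxygen double bond of the other. Before we follow that thought any further, let us read what is drawn, slowly and atom by atom. The step drawn here, read from left to right, is a [2+2] cycloaddition of two ketenes to a 4-alkylidene beta-lactone (the diketene type). Partner A is `C[C:6](C)=[C:5]=O`, which bears C5 and C6, and partner B is `CC(Cl)=[C:8]=[O:4]`, which bears O4 and C8. In partner A, C6 bears two methyl groups and is double-bonded to C5. In partner B, C8 is double-bonded to O4 and to the carbon that bears the chlorine and a methyl group. Two new bonds form, C6-C8 and C5-O4. C6-C5 drops to a single bond, and C8-O4 drops to a single bond. The drawn product has a four-membered ring with one oxygen in it. The oxygen of partner A stays outside that ring as a carbonyl oxygen, and the carbon with the chlorine stays outside it too, joined to the ring by a double bond.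

Now back to the reasoning. The forecaster reasoned that the two methyl groups would make C6 the nucleophilic end. It reasoned that the chlorine would make C8 the better electrophile of the two ketenes. It thought that O4 should then close onto C5, the electrophilic central carbon of partner A. The forecaster expected the carbon-carbon bond to be the one further along at the transition state, and it expected the carbon-oxygen bond to trail. The forecaster judged that both distances should lie roughly midway between the free partners and the finished ring, and it concluded that the transition state would be central. The forecaster expected the methyl groups on C6 to push the barrier up somewhat, and it expected the chlorine to pull the barrier down by activating C8. It guessed a value for the barrier from a weakly bound complex, and it guessed a value for each of the two distances.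

Now we can open the calculation, taking the geometry in hand before any energy. It locates a structure with a single imaginary frequency of 196i cm-1. Take the new bond between the two ketene carbons. For C6-C8 the computed path holds a C6-C8 distance of 1.52 Å at the product end of the path and a C6-C8 distance of 1.73 Å at the transition state. The forecast of 1.95 Å for C6-C8 was 0.22 Å too long. Next comes the bond to oxygen. The optimised geometry of C5-O4 comes with a C5-O4 distance of 1.39 Å at the product end of the path and a C5-O4 distance of 2.52 Å at the transition state. The forecast of 2.10 Å for C5-O4 was 0.42 Å too short.

Distances alone leave open how far each bond has travelled, so we need a second measure. Charges are IAO charges and bond orders are Wiberg bond orders in the IAO basis. How far have the forming bonds come? Here C6-C8 has made 67% of its change in bond order at the transition state, and C5-O4 has made 10% of its change in bond order. The two forming bonds have made 38% of their change in bond order on average. The two bonds drawn double in the ketenes show a C6-C5 bond order of 1.19 and a C8-O4 bond order of 1.51. The blind forecast that the transition state would be central does not hold: the saddle point is early. Along the path the bonds change in one stage. Electrons move between the molecules as well: partner A has given up 0.47 e of charge at the transition state, and partner B has taken up 0.47 e of charge at the transition state.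

That brings us to the climb itself, the other half of your question. Barriers are counted from the complex of the two partners; unless something else is named they are given in electronic energy with zero-point energy, in the gas phase, at B3LYP-D3(BJ)/def2-SVP. Bending each molecule into its shape on the path has a price. Partner A pays an electronic distortion energy of partner A of 14.9 kcal/mol at B3LYP-D3(BJ)/def2-SVP in the gas phase. Partner B pays an electronic distortion energy of partner B of 32.9 kcal/mol at B3LYP-D3(BJ)/def2-SVP in the gas phase. Between the two acts an electronic interaction energy of -31.8 kcal/mol between the two distorted partners at the transition state at B3LYP-D3(BJ)/def2-SVP in the gas phase. Over the whole step the path comes to a reaction energy of -28.6 kcal/mol in electronic energy with zero-point energy between the minima at the two ends of the path at B3LYP-D3(BJ)/def2-SVP in the gas phase. The figure that answers your question is a barrier of 23.6 kcal/mol in electronic energy with zero-point energy above the complex of the two partners at B3LYP-D3(BJ)/def2-SVP in the gas phase. The blind forecast of 17.0 kcal/mol for the barrier in electronic energy with zero-point energy above the complex of the two partners at B3LYP-D3(BJ)/def2-SVP in the gas phase was 6.6 kcal/mol too low.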